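The reactant `CC(N)[CH:6]1[CH2:9][CH:2]1[N:1]=[C:5]=N` is drawn as a cyclopropane that carries a carbodiimide group on one ring carbon and an aminoethyl side chain on the neighbouring one; the third ring member is a methylene. The products are the alkene `CC(N)[CH:6]=[CH2:9]` and the three-membered imine ring `[H]/N=[c:5]1\[n:1][cH:2]1`. As drawn, C5-C2 forms, while C2-C6 and C2-C9 break. In the calculation, at the product end of the path the product molecules lie side by side in one complex.

Reactant end of the path, transition state, product end: in that order, the Wiberg orders (IAO basis, at B3LYP-D3(BJ)/def2-SVP) of the bonds that change: C5-C2 0.01, 0.94, 1.09; C2-C6 0.95, 0.19, 0.00; C2-C9 0.95, 0.50, 0.01; C5-N1 1.96, 1.25, 0.98; C2-N1 1.01, 1.20, 1.73; C6-C9 0.98, 1.43, 1.96. C5-C2 joins the central carbon of the carbodiimide group to the ring carbon that holds its nitrogen, and C2-C9 ties that same ring carbon to the methylene; of the bonds that form or break, C5-C2, which forms, has come furthest at the transition state, 86% of its change in bond order, and C2-C9, which breaks, least, 48%. The synchronicity at the transition state is 0.84: it is counted only over the bonds that form or break (C5-C2, C2-C6 and C2-C9), not over those that only change their order, and 1 would mean that all of them have gone through the same share of their change in bond order.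

The IAO charges on the labelled atoms, at B3LYP-D3(BJ)/def2-SVP, in e, again at the reactant end of the path, the transition state and the product end: C5 0.31, 0.25, 0.25; N1 -0.28, -0.39, -0.26; C2 -0.02, -0.01, 0.04; C6 -0.13, -0.01, -0.12; C9 -0.28, -0.25, -0.31. N1 is the carbodiimide nitrogen attached to the cyclopropane and becomes the ring nitrogen of the new heterocycle, whereas C6 is the ring carbon bearing the aminoethyl side chain and ends as the inner carbon of the alkene; of the three places it is at the transition state that N1 is most negative: by 0.11 e against the reactant end of the path, by 0.13 e against the product end; of the three places it is at the transition state that C6 is most positive: by 0.12 e against the reactant end of the path, by 0.11 e against the product end. The Wiberg orders of an atom's own changing bonds, summed at the reactant end of the path, then at the transition state, then at the product end: N1 (C5-N1 and C2-N1): 2.97, 2.45, 2.71, with its lowest value at the transition state; C6 (C2-C6 and C6-C9): 1.93, 1.62, 1.96, with its lowest value at the transition state. Where a labelled atom with two or more changing bonds is more negative at the transition state than at either end of the path, the sum of these bonds' orders is lowest at the transition state, by 0.10 or more against both ends, in 95 of every 100 such atoms in the steps computed for this set as this one was, neither lowest nor highest by that much in 5, and highest in 0; N1 belongs to the 95 with the lowest sum at the transition state. For the cleavage of the cyclopropane with closure of the new ring at C5-C2, the computed path has a 67.5 kcal/mol barrier in electronic energy above the minimum at the reactant end of the path at ωB97M-V/def2-TZVP//B3LYP-D3(BJ)/def2-SVP in the gas phase.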